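`C[n:1]1[n:7][n:2][c:9](CC2OCCO2)[n:6]1`

Two bonds have to break here, C9-N2 and N1-N7, and the drawn product shows no new bond between atoms that start out unconnected. The starting material is `Cn1nnc(CC2OCCO2)n1`, a tetrazole: a five-membered ring of four nitrogens and one carbon, with a methyl group on one nitrogen and a side chain on the carbon. The side chain ends in a dioxolane, a five-membered ring of three carbons and two oxygens. With labels, the starting material reads `C[n:1]1[n:7][n:2][c:9](CC2OCCO2)[n:6]1`. Going round the ring, N1 carries the methyl group and is bonded to N7 and N6, N7 is bonded to N2, N2 is bonded to C9, and C9 is bonded to N6. C9 also carries the side chain: a methylene group, and on that the dioxolane.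

With those two ring bonds cut, the ring is open and the step gives two molecules. N7 and N2 leave as dinitrogen, `[N:7]#[N:2]`, drawn with a triple bond between them. Everything else stays in one open chain, `C[N-][N+]#CCC1OCCO1`, a nitrile imine, labelled `C[N-:1][N+:6]#[C:9]CC1OCCO1`. That chain runs from the methyl group through N1 to N6, on to C9, and then to the methylene group and the dioxolane. In the drawing, N1 has a negative charge, N6 has a positive charge, and N6 and C9 are joined by a triple bond. The methyl group stays on N1, and the side chain stays on C9 with its dioxolane ring intact as drawn. Of the five ring atoms, three end up in the organic product: N1, N6 and C9. The other two, N7 and N2, go off as the small molecule.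

For this reaction's class there is a card, counted over 39 reactions that we computed ourselves; as drawn, each is a loss of dinitrogen from a 2,5-disubstituted tetrazole to a nitrile imine, and each has a path that joins its two ends; all of them have an acceptor group, an alkyl group or a substituted alkyl group as their varied group. The level is ωB97M-V/def2-TZVP//B3LYP-D3(BJ)/def2-SVP in the gas phase, the energies are electronic, and a barrier counts from the minimum at the reactant end of the path. Eight of ten barriers of the card lie between 45.7 kcal/mol and 52.9 kcal/mol; the median is 51.5 kcal/mol. The card's test on itself: each member is left out in turn and given the median of the others; the mean absolute error is 2.3 kcal/mol, and 79% of the estimates lie within two kcal/mol. For this reaction the estimate, the median of the other members, is 51.5 kcal/mol. Calculated, the barrier is 49.7 kcal/mol. Against the card's middle eight tenths this barrier lies inside the span. The estimate is 1.8 kcal/mol too high; this miss is about as large as the card's mean error, 2.3 kcal/mol. At the saddle point, C9-N2: between 1.78 Å and 1.83 Å in eight of ten of the card's reactions, 1.81 Å by the card's estimate, 1.79 Å in the calculation; N1-N7: between 2.13 Å and 2.26 Å in eight of ten of the card's reactions, 2.16 Å by the card's estimate, 2.17 Å in the calculation. The saddle point is late, judged by how far the bond changes have come.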